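You asked: how high is the barrier for this step, and how far does that number differ from one level of theory to another?

Let us start with the structures: `CC(=O)N(C)[C:2]1=[CH:5][C@H:3]2O[C@@H:1]1[CH:4]=[CH:9]2>>CC(=O)N(C)[c:2]1[cH:5][cH:3]o[cH:1]1.[CH:9]#[CH:4]`. On the left, C2 carries a nitrogen that bears a methyl group and an acetyl group, and C2 is doubly bonded to C5. C2 is also bonded to C1, a bridgehead joined to the bridging oxygen. C5 is bonded to C3, the other bridgehead, joined to that same oxygen. C4 sits on C1 and C9 sits on C3, and a second double bond joins C4 to C9. On the right, C1, C2, C5, C3 and the oxygen make up one ring that still carries the nitrogen group on C2, and C4 and C9 have left as a separate molecule.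

The step drawn here, read from left to right, is a retro-Diels-Alder loss of an alkyne from a 7-oxanorbornadiene to a furan.

Reading the two sides against each other, C3-C9 and C1-C4 break. C3-C5 and C2-C1 gain double-bond character, C5-C2 drops to a single bond, and C4-C9 becomes the triple bond of the alkyne.

How high is the saddle point of this step, and what do other levels give for it? The saddle point and the minima on both sides were optimised at B3LYP-D3(BJ)/def2-SVP, and every other level here is a single point on those structures. The level is B3LYP-D3(BJ)/def2-SVP in the gas phase and the energies are given in electronic energy, unless something else is named; a barrier is counted from the reactant at its lowest located minimum.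

The calculation gives a barrier in electronic energy above the reactant at its lowest located minimum at B3LYP-D3(BJ)/def2-SVP in the gas phase that comes to 38.6 kcal/mol. Beside it stands a reaction energy of 17.6 kcal/mol in electronic energy between the separate, relaxed molecules of the two sides at B3LYP-D3(BJ)/def2-SVP in the gas phase.

Let us change the basis set alone. That step brings a barrier in electronic energy above the reactant at its lowest located minimum at B3LYP-D3(BJ)/6-31G(d)//B3LYP-D3(BJ)/def2-SVP in the gas phase that comes to 40.3 kcal/mol. Its companion is a reaction energy of 21.0 kcal/mol in electronic energy between the separate, relaxed molecules of the two sides at B3LYP-D3(BJ)/6-31G(d)//B3LYP-D3(BJ)/def2-SVP in the gas phase. Going from B3LYP-D3(BJ)/def2-SVP to B3LYP-D3(BJ)/6-31G(d)//B3LYP-D3(BJ)/def2-SVP, in electronic energy in the gas phase, raises the barrier, counted from the reactant at its lowest located minimum, by 1.7 kcal/mol.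

Now we keep that basis set and change the functional, which brings a barrier in electronic energy above the reactant at its lowest located minimum at M06-2X/6-31G(d)//B3LYP-D3(BJ)/def2-SVP in the gas phase that comes to 43.3 kcal/mol. Its companion is a reaction energy of 21.4 kcal/mol in electronic energy between the separate, relaxed molecules of the two sides at M06-2X/6-31G(d)//B3LYP-D3(BJ)/def2-SVP in the gas phase. Going from B3LYP-D3(BJ)/def2-SVP to M06-2X/6-31G(d)//B3LYP-D3(BJ)/def2-SVP, in electronic energy in the gas phase, raises the barrier, counted from the reactant at its lowest located minimum, by 4.7 kcal/mol.

Another functional comes next, first on the basis set of the optimisation, with a barrier in electronic energy above the reactant at its lowest located minimum at ωB97X-D/def2-SVP//B3LYP-D3(BJ)/def2-SVP in the gas phase that comes to 44.9 kcal/mol. Alongside stands a reaction energy of 21.9 kcal/mol in electronic energy between the separate, relaxed molecules of the two sides at ωB97X-D/def2-SVP//B3LYP-D3(BJ)/def2-SVP in the gas phase. Going from B3LYP-D3(BJ)/def2-SVP to ωB97X-D/def2-SVP//B3LYP-D3(BJ)/def2-SVP, in electronic energy in the gas phase, raises the barrier, counted from the reactant at its lowest located minimum, by 6.3 kcal/mol.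

The same functional on the triple-zeta basis set has a barrier in electronic energy above the reactant at its lowest located minimum at ωB97X-D/def2-TZVP//B3LYP-D3(BJ)/def2-SVP in the gas phase that comes to 43.5 kcal/mol. Alongside stands a reaction energy of 17.8 kcal/mol in electronic energy between the separate, relaxed molecules of the two sides at ωB97X-D/def2-TZVP//B3LYP-D3(BJ)/def2-SVP in the gas phase. Going from B3LYP-D3(BJ)/def2-SVP to ωB97X-D/def2-TZVP//B3LYP-D3(BJ)/def2-SVP, in electronic energy in the gas phase, raises the barrier, counted from the reactant at its lowest located minimum, by 4.9 kcal/mol.

One level remains, and it brings a barrier in electronic energy above the reactant at its lowest located minimum at PBE0-D3(BJ)/def2-TZVP//B3LYP-D3(BJ)/def2-SVP in the gas phase that comes to 42.9 kcal/mol. With it comes a reaction energy of 23.6 kcal/mol in electronic energy between the separate, relaxed molecules of the two sides at PBE0-D3(BJ)/def2-TZVP//B3LYP-D3(BJ)/def2-SVP in the gas phase. Going from B3LYP-D3(BJ)/def2-SVP to PBE0-D3(BJ)/def2-TZVP//B3LYP-D3(BJ)/def2-SVP, in electronic energy in the gas phase, raises the barrier, counted from the reactant at its lowest located minimum, by 4.3 kcal/mol.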